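In `c1ccc(/[CH:5]=[CH:1]/[CH2:3][SiH3:7])cc1>>c1ccc([C@H:5]([SiH3:7])[CH:1]=[CH2:3])cc1`, Si7-C5 forms and Si7-C3 breaks. Read the scheme the way you read any scheme, starting on the left. A phenyl ring carries a three-carbon chain, attached through C5. C5 and C1 share a double bond, drawn trans, with the phenyl ring on C5 and the methylene carbon C3 on C1. C3 carries the silyl group, so this is an allyl silane with silicon on the chain end opposite the ring.

Now the right side. The silyl group stands on C5, the carbon that holds the ring, and the chain ends in a vinyl group made of C1 and C3. The double bond has changed places as well. C3-C1 rises to a double bond, and C1-C5 drops to a single bond.

Counting atoms, nothing is gained or lost: one molecule goes in, one comes out, and the scheme shows no reagent, no catalyst and no formal charge on either side. Each hydrogen stays where it was: Si7 keeps its three, C3 its two, C1 and C5 one each. The phenyl ring passes through unchanged.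

Two things are new in the product. C5 now bears four different groups, namely the phenyl ring, the silyl group, a hydrogen and the vinyl group, so the product is chiral and is drawn as one hand. And the double bond no longer touches the ring, because C5 stands between them.

So the job is to get silicon from C3 to C5, with C1 between them, inside one molecule. How high is the barrier for that shift, with nothing in the scheme to carry the silicon across?

No structure was relaxed in a solvent: each number there rests on single points at the gas-phase geometries and is set against the gas phase; energies are electronic, at B3LYP-D3(BJ)/def2-SVP, the barrier counted from the minimum at the reactant end of the path; 0.5 kcal/mol or less counts as about the same. For carrying Si7 from C3 to C5, the calculation finds a barrier of 48.2 kcal/mol in the gas phase. For acetonitrile, the conductor-like model lowers the barrier by 0.9 kcal/mol; SMD lowers it by 0.6 kcal/mol. For toluene, the conductor-like model lowers the barrier by 0.5 kcal/mol; SMD raises it by 0.2 kcal/mol: both count as about the same as in the gas phase. Acetonitrile and toluene leave the barrier about where the other does, 0.4 kcal/mol apart, both in the conductor-like model. By charge is meant the IAO charge. The labelled atoms are, as drawn, the silicon Si7 and the chain carbons C3, C1 and C5: Si7-C5 forms, Si7-C3 breaks, C3-C1 rises to a double bond and C1-C5 drops to a single bond. At the transition state the labelled atoms bear 0.17 e more charge, signs aside, than at the reactant end of the path. Of every 100 steps computed alike whose labelled atoms bear over 0.10 e more charge, signs aside, at the transition state, acetonitrile in the conductor-like model lowers the barrier in 62, leaves it about the same in 21 and raises it in 17: this step is one of the 62 with the lower barrier; in SMD acetonitrile lowers this step's barrier.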